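`[H]/N=[C:6]1\[O:3][CH2:8][CH2:9]1`

The question is how far apart the barriers of this step lie in two kinds of calculation, where the step stands among its class, and what to allow for on a next step of that class. The carbon C6 carries an imine group outside the ring, a nitrogen with one hydrogen joined to C6 by a double bond, C8 and C9 are methylene groups, and O3 is bonded to C6 and C8 alone: `[H]/N=[C:6]1\[O:3][CH2:8][CH2:9]1>>[CH2:8]=[CH2:9].N=[C:6]=[O:3]`. The steps of one class all share one pattern of changing bonds between the same elements; in this step a carbon-carbon bond breaks, a carbon-oxygen bond breaks, a carbon-carbon single bond becomes a double bond and a carbon-oxygen single bond becomes a double bond; the members are steps that start from one molecule, taken from two public data sets and computed anew. The sorting looks at the changing bonds and at which of them share an atom, at nothing beyond in the molecule; the members hold up to 9 non-hydrogen atoms. The reactant is an iminooxetane, one molecule with a ring of four atoms that runs O3, C6, C9, C8 and back to O3. C6-C9 breaks and C8-O3 breaks, the two ring bonds that stand opposite each other. At the saddle point the reacting atoms C6, O3, C8 and C9 form a ring of four atoms. C9-C8 rises to a double bond: the two methylene ends now form ethene. C6-O3 rises to a double bond: C6 now bears two double bonds, one to nitrogen and one to O3, and the other product is isocyanic acid. Barriers from the minimum at the reactant end of the path, in electronic energy, in the gas phase, on geometries optimised at B3LYP-D3(BJ)/def2-SVP. 57.1 kcal/mol at M06-2X/def2-TZVP, 56.2 kcal/mol at ωB97M-V/def2-TZVP: this step's barrier moves by -0.9 kcal/mol between the two. The 99 steps of its class computed alike show -0.9 kcal/mol in the median for that change, eight of ten between -1.5 kcal/mol and +0.7 kcal/mol: this step lies inside that span. The class's median move, -0.9 kcal/mol, is smaller than the allowance, so it is the allowance that counts; for a next step of this class computed alike, add the class's median to its barrier at M06-2X/def2-TZVP and allow 1.6 kcal/mol either way for the barrier at ωB97M-V/def2-TZVP: it held in eight of ten or more of these steps. With nothing added this step's barriers at M06-2X/def2-TZVP and at ωB97M-V/def2-TZVP lie 0.9 kcal/mol apart; once the median is added the distance is 0.0 kcal/mol (the sum: 56.2 kcal/mol): within the allowance. This step is one of the 99 steps counted.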